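For the step `c1ccc([C:1]([CH:7]=[C:8]=[O:6])=[O:2])cc1.C[C:4]#[CH:10]>>C[c:4]1[o:2][c:1](-c2ccccc2)[cH:7][c:8](=[O:6])[cH:10]1`, where on its path does the saddle point lie, and where does that place the step among others of its class?

Two bonds have to be made, O2-C4 and C8-C10, and no pair of atoms comes apart outright; every other change is a change of bond order. The first molecule is `[O:6]=[C:8]=[CH:7][C:1](=[O:2])c1ccccc1`. In it, O6 is double-bonded to C8, C8 is double-bonded to C7, and C7 carries one hydrogen and is singly bonded to C1. C1 is a carbonyl carbon: it is double-bonded to O2 and carries a phenyl group. The second molecule is `[CH:10]#[C:4]C`, in which C4 and C10 are joined by a triple bond. C4 carries a methyl group, and C10 is the terminal carbon and carries one hydrogen.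

As drawn, from left to right, this step is a [4+2] cycloaddition of an alpha-oxoketene with an alkyne to a 4H-pyran-4-one.

The chain O2, C1, C7, C8 supplies four atoms of the new ring, and C4 and C10 supply the other two. At one end of the chain, the new bond O2-C4 joins the carbonyl oxygen to the methyl-bearing carbon of the alkyne. At the other end, the new bond C8-C10 joins the central carbon of the ketene unit to the hydrogen-bearing carbon of the alkyne.

The product is `C[c:4]1[cH:10][c:8](=[O:6])[cH:7][c:1](-c2ccccc2)[o:2]1`, a six-membered ring that runs O2, C1, C7, C8, C10, C4 and back to O2. Read with its carbonyl group at C8 and its double bonds placed in the ring, it shows four changes of order. C1-C7 rises to a double bond. O2-C1 drops to a single bond. C7-C8 drops to a single bond. C4-C10 drops to a double bond.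

O6 stays on C8 and is drawn with a double bond on both sides of the arrow. The phenyl group on C1 and the methyl group on C4 now stand on the two ring carbons joined to O2. C7 and C10, each with its one hydrogen, stand on either side of C8.

At B3LYP-D3(BJ)/def2-SVP in the gas phase: electronic energies, counted from the complex of the two partners; a bond's progress is the share made of its change in Wiberg bond order between the path's two ends.

This step's barrier is 17.8 kcal/mol and its reaction energy -58.1 kcal/mol.

The saddle point has O2-C4 at 2.34 Å (bond order 0.12) and C8-C10 at 1.98 Å (bond order 0.39).

There the two forming bonds have come 24% of their way on the mean; in its class, 244 steps computed alike, the median is 24% and eight of ten lie between 15% and 27%: this step lies inside that span.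

These steps split at their median reaction energy, -58.4 kcal/mol: the more downhill half has its saddle points at a median of 23%, the other half at 25%: in this class the bonds have come less far at the saddle points of the more downhill steps; this step is of the less downhill half.

Beside two other classes computed alike, from the most downhill on, each with its median reaction energy and the median of how far the bonds have come at its saddle points: this step's own class, 244 steps: -58.4 kcal/mol, 24%; 126 steps of the kind a Chapman rearrangement: -18.7 kcal/mol, 46%; 37 steps of the kind a five-centre loss of nitrous acid from a nitroalkane: +18.9 kcal/mol, 61%.

In 0 of every 100 steps of this step's class the bond that stands in O2-C4's place is further along at the saddle point than the one in C8-C10's, in 67 the other way round; in 33 the two are level or no call can be made; in this step C8-C10 is the further along.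

Within 9 points of the median of this step's class: there lie eight of ten or more of its steps, and so much a next step of the class has to allow for; less far the more downhill that next step is.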